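`COC(=O)[C:3]1=[CH:7]C[CH:9]=[CH:5]1.FC(F)(F)[CH:2]=[O:8]>>COC(=O)[C:3]1=[CH:5][C@@H:9]2C[C@H:7]1[C@@H:2](C(F)(F)F)[O:8]2`

`C[C:3]1=[CH:7]C[CH:9]=[CH:5]1.FC(F)(F)[CH:2]=[O:8]>>C[C:3]1=[CH:5][C@@H:9]2C[C@H:7]1[C@@H:2](C(F)(F)F)[O:8]2`

The pair shown is made of two reactions of a single class: from left to right as drawn, a hetero-Diels-Alder reaction of a diene with a heterodienophile each time.

Both reactions use the same aldehyde and the same ring skeleton. The aldehyde carries a trifluoromethyl group on its carbon C2, which is double-bonded to oxygen O8. The other partner is a five-membered carbon ring with the double bonds C7-C3 and C5-C9, joined through the single bond C3-C5, and a methylene carbon that links C7 to C9. That makes two separate molecules on the left-hand side of the methoxycarbonyl member and of the methyl member. The right-hand side of each is a single bicyclic molecule. Two bonds form: C7-C2 and C9-O8. They close a new six-membered ring of C7, C3, C5, C9, O8 and C2, and the methylene carbon bridges C7 and C9 across it. Three double bonds are gone: C7-C3 drops to a single bond, C5-C9 drops to a single bond, and C2-O8 drops to a single bond. C3-C5 rises to a double bond. The changed group is the substituent on C3: a methoxycarbonyl group in the methoxycarbonyl member, a methyl group in the methyl member. It stands on C3 on both sides of each reaction, on an atom whose bonds change. C3 holds neither new bond. It is bonded directly to C7, which holds the new bond to C2, and C5 stands between it and C9, which holds the new bond to O8.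

Only the medium changes; the reaction energies stay electronic and at B3LYP-D3(BJ)/def2-SVP; a difference of 1.0 kcal/mol or less is too close to call; above that, the lower reaction energy is the more negative or less positive one; for both members the reaction energy is taken between the separate, relaxed molecules of the two sides, right-hand side less left-hand side; in the solvent model no structure is relaxed again: reactants and products stand as optimised in the gas phase.

For the reaction energy in the gas phase the calculation returns -19.5 kcal/mol for the methoxycarbonyl member and -20.7 kcal/mol for the methyl member; the two differ by 1.2 kcal/mol, with the methyl member the lower.

The methoxycarbonyl member has a reaction energy of -18.6 kcal/mol in a conductor-like polarizable continuum model of toluene, the methyl member one of -20.1 kcal/mol: a difference of 1.5 kcal/mol, and the methyl member lies lower.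

The difference, the methyl member's reaction energy less the methoxycarbonyl member's, is what a formal exchange would cost or give: the methyl member's reaction forwards together with the methoxycarbonyl member's backwards.

Putting the conductor-like model of toluene in place of the gas phase shifts the methoxycarbonyl member's reaction energy by +0.9 kcal/mol and the methyl member's by +0.6 kcal/mol; that takes the difference from -1.2 kcal/mol to -1.5 kcal/mol: a change of 0.3 kcal/mol.

For this class the count runs over 479 pairs, which draw on 470 reactions: the median shift of a reaction energy is 1.1 kcal/mol in size, the median change of a difference 0.3 kcal/mol; eight in ten differences change by 0.7 kcal/mol or less; of 337 pairs with a lower member in the gas phase, that member is still the lower in the conductor-like model of toluene in 324, the other one in none, and the call is too close in 13; that count includes this pair.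

For a pair of the class that was not counted, the difference in the gas phase serves as the estimate in the conductor-like model of toluene, to within 0.7 kcal/mol eight times out of ten; the ranking is kept in 324 of 337 ranked pairs; single reaction energies are shifted at least twice as much, 1.1 kcal/mol against 0.3 kcal/mol in the median; the 0.7 kcal/mol reflects how the differences scatter, not how accurate the continuum model is.

For this pair the rule is off by 0.3 kcal/mol, a miss within the 0.7 kcal/mol that covers eight pairs in ten; and the methyl member keeps the lower reaction energy from the gas phase to the conductor-like model of toluene.

How often such an estimate holds was counted on some computed cases of the class; for further cases it may hold less often.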